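Start with the bonds that have to be made and broken, and take them off the drawing: `COC[C@@H:7]1[CH:1]=[CH:8][C:6]1=O>>COC/[CH:7]=[CH:1]/[CH:8]=[C:6]=O`. You will see that C6-C7 breaks, and that is the one bond broken; none forms. The reactant holds a four-membered ring, and the product is an open chain. On the left, C7 carries the methoxymethyl group and C6 carries the oxygen of the carbonyl group, which is drawn as a double bond on both sides. The step drawn here, read from left to right, is an electrocyclic ring opening of a cyclobutenone to a vinylketene.

For everything that comes, the bond orders are of Wiberg's kind, in the IAO basis. Now read the other bonds of the ring from the same drawing. C1-C7 rises to a double bond. C6-C8 rises to a double bond. C8-C1 drops to a single bond. On the right, the methoxymethyl group and C8 are drawn trans across C1-C7. So you have the atoms C7, C1, C8 and C6 in a row, with the oxygen on C6. C7 and C6 are neighbours in the ring on the left and the two ends of that row on the right.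

Now follow the path, and for its energies hold on to one convention: unless something else is named, an energy here is an electronic energy at B3LYP-D3(BJ)/def2-SVP in the gas phase and a barrier is counted from the minimum at the reactant end of the path. The path runs in one stage. Keep your eye on C6-C7, the bond that breaks. 3% into the stretch of the path in which the bonds change, the electronic energy at B3LYP-D3(BJ)/def2-SVP in the gas phase stands at 8.1 kcal/mol above the minimum at the reactant end of the path; C6-C7 is 1.67 Å long (bond order 0.85).

Where does the transition state lie? The transition state lies at 57% of the stretch of the path in which the bonds change. How long is C6-C7 at that point, and what is its bond order? 57% into the stretch of the path in which the bonds change, the electronic energy at B3LYP-D3(BJ)/def2-SVP in the gas phase stands at 23.3 kcal/mol above the minimum at the reactant end of the path; C6-C7 is 2.08 Å long (bond order 0.45). How high is the barrier? The path carries a barrier of 23.3 kcal/mol above the minimum at the reactant end of the path, in electronic energy at B3LYP-D3(BJ)/def2-SVP in the gas phase. Beside it stands a barrier of 26.1 kcal/mol above the minimum at the reactant end of the path, in electronic energy at ωB97M-V/def2-TZVP//B3LYP-D3(BJ)/def2-SVP in the gas phase. Where does C6-C7 stand in its change? C6-C7 is half changed at 54% of the stretch of the path in which the bonds change. And is the transition state early, central or late? Judged by how far the bond change has come at the transition state, 54% (under 40% early, over 60% late), the transition state is central; the per cent of the stretch says where it lies on the way, which is another measure.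

Stay with C6-C7 for one more look, beyond the transition state. 96% into the stretch of the path in which the bonds change, the electronic energy at B3LYP-D3(BJ)/def2-SVP in the gas phase stands at 11.5 kcal/mol above the minimum at the reactant end of the path; C6-C7 is 2.42 Å long (bond order 0.12). Mind you, the point at 96% of that stretch is not the path's end: its energy stands 17.9 kcal/mol above the minimum at the product end of the path. The step has a reaction energy that comes to -6.4 kcal/mol between the minima at the two ends of the path, in electronic energy at B3LYP-D3(BJ)/def2-SVP in the gas phase.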